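I start with what the forecaster could see. It had the two drawn structures, the list of bonds that change, the level and the medium. It had no number from the calculation.

I look at the same structures. The reactant is `[H]/N=[C:2]([O:6]O)/[CH:7]=[CH:1]\C`. The product is `C[CH:1]([O:6]O)[CH:7]=[C:2]=N`. O6 is the carbon-bound oxygen of the hydroperoxy group. In the reactant O6 sits on C2, the carbon that is doubly bonded to nitrogen. In the product O6 sits on C1, the carbon that bears the methyl group. C7 stands between C2 and C1. I commit to the bookkeeping. C1-O6 forms. C2-O6 breaks. C7-C1 drops to a single bond. C2-C7 rises to a double bond. The reacting atoms are C2, C7, C1 and O6. They make a ring of four atoms at the transition state.

Now the forecast. The forecaster pictured a shift of the hydroperoxy group across the three-carbon frame. It reasoned that a four-membered cyclic arrangement would give poor orbital overlap, so the climb should be costly. The forecaster argued that the oxygen lone pairs and the nitrogen on C2 would lend the transition state some ionic character. It thought that this polar character would take something off the barrier. The forecaster expected both carbon-oxygen distances to be stretched at the saddle point. It guessed that the new bond would be slightly the longer of the two, since it pictured the forming bond trailing the breaking one. The forecaster judged that the transition state would be central.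

Now I walk through the calculation, geometry before energy. I take the migrating oxygen's new contact. The optimised saddle point has C1-O6 at 2.04 Å at the transition state. For that distance, the forecast of 2.05 Å for C1-O6 came out 0.01 Å too long, which counts as a hit. The product end of the path then shows C1-O6 at 1.44 Å at the product end of the path.

Next, the old contact. The reactant minimum has C2-O6 at 1.39 Å at the reactant end of the path. At the saddle point I find C2-O6 at 2.02 Å at the transition state. The forecast of 1.98 Å for C2-O6 came out 0.04 Å too short, which counts as a hit.

Is this a true saddle point? The vibrational analysis returns a single imaginary frequency of 386i cm-1. Within that mode, of the stretching of the two forming and breaking bonds in the imaginary mode, C1-O6 makes up 59%.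

How far have the bonds come? I need a convention for that: charges are IAO charges and bond orders are Wiberg bond orders in the IAO basis, at B3LYP-D3(BJ)/def2-SVP. The oxygen keeps a C1-O6 bond order of 0.39 at the transition state and a C2-O6 bond order of 0.34. The carbon frame shows a C7-C1 bond order of 1.39 and a C2-C7 bond order of 1.36. In terms of progress, C1-O6 has made 42% of its change in bond order. Likewise, C2-O6 has made 67% of its change in bond order. Over the pair, the two forming and breaking bonds have made 54% of their change in bond order on average. The same analysis yields a synchronicity of 0.78 at the transition state. As for the course of the path, along the path the bonds change in one stage. Where the saddle point lies is the next question, and the blind forecast that the transition state would be central holds: this is a central transition state.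

I check the oxygen's charge. O6 carries a charge of -0.20 e on O6 at the reactant end of the path and then a charge of -0.36 e on O6 at the transition state.

Only the energies remain. A convention before any of them: the level is ωB97M-V/def2-TZVP//B3LYP-D3(BJ)/def2-SVP in the gas phase and the energies are given in electronic energy, unless something else is named; a barrier is counted from the minimum at the reactant end of the path. Across the path, the two minima are separated by a 14.6 kcal/mol reaction energy in electronic energy between the minima at the two ends of the path at ωB97M-V/def2-TZVP//B3LYP-D3(BJ)/def2-SVP in the gas phase. Now the climb. One functional puts it at a 58.3 kcal/mol barrier in electronic energy above the minimum at the reactant end of the path at B3LYP-D3(BJ)/def2-SVP in the gas phase. A second one returns a 64.7 kcal/mol barrier in electronic energy above the minimum at the reactant end of the path at M06-2X/def2-TZVP//B3LYP-D3(BJ)/def2-SVP in the gas phase. The third, the reference of this text, arrives at a 60.8 kcal/mol barrier in electronic energy above the minimum at the reactant end of the path at ωB97M-V/def2-TZVP//B3LYP-D3(BJ)/def2-SVP in the gas phase. Against this number, the blind forecast of 38.0 kcal/mol for the barrier in electronic energy above the minimum at the reactant end of the path at ωB97M-V/def2-TZVP//B3LYP-D3(BJ)/def2-SVP in the gas phase came out 22.8 kcal/mol too low.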